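Take the step `C[CH:9](C)[S:4][S@@:5](c1cc(F)cc(F)c1)=[O:3]>>C[C:9](C)=[S:4].Fc1cc(F)cc([S:5][OH:3])c1` and start on its left side, with what sits on the reacting atoms. C9 holds two methyl groups, H9 and S4. S4 is bonded to S5, and S5 bears O3 and a benzene ring with two fluorine atoms. What has to change to reach the right side? The H9-O3 bond forms, the H9-C9 bond breaks and the S4-S5 bond breaks, so one bond forms and two break. C9-S4 rises to a double bond, and S5-O3 drops to a single bond.

The step drawn here, read from left to right, is a syn elimination of a thiosulfinate over five centres, giving a thiocarbonyl compound and a sulfenic acid.

The saddle point and the minima on both sides were optimised at B3LYP-D3(BJ)/def2-SVP, and every other level you meet here is a single point on those geometries. How high is the barrier, then, and how far does its number differ from level to level? What about the reaction energy? One convention comes before any energy: unless something else is named, barriers are counted from the reactant at its lowest located minimum and given in electronic energy, in the gas phase, at B3LYP-D3(BJ)/def2-SVP.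

The starting figure is a 17.0 kcal/mol barrier at B3LYP-D3(BJ)/def2-SVP in the gas phase, in electronic energy, above the reactant at its lowest located minimum. Now swap the basis set. What do you get? On those geometries the calculation returns a 21.2 kcal/mol barrier at B3LYP-D3(BJ)/6-31G(d)//B3LYP-D3(BJ)/def2-SVP in the gas phase, in electronic energy, above the reactant at its lowest located minimum. And with a further basis set? Here the calculation gives a 25.3 kcal/mol barrier at B3LYP-D3(BJ)/def2-TZVP//B3LYP-D3(BJ)/def2-SVP in the gas phase, in electronic energy, above the reactant at its lowest located minimum. What of a different functional? You get a 26.0 kcal/mol barrier at PBE0-D3(BJ)/def2-TZVP//B3LYP-D3(BJ)/def2-SVP in the gas phase, in electronic energy, above the reactant at its lowest located minimum. And one more functional, with its own basis set? On the same geometries you find a 23.9 kcal/mol barrier at ωB97X-D/6-311+G(d,p)//B3LYP-D3(BJ)/def2-SVP in the gas phase, in electronic energy, above the reactant at its lowest located minimum.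

Now the reaction energies, with the levels in the same order. The step starts with a 10.3 kcal/mol reaction energy at B3LYP-D3(BJ)/def2-SVP in the gas phase, in electronic energy, between the separate, relaxed molecules of the two sides. Next comes a 13.3 kcal/mol reaction energy at B3LYP-D3(BJ)/6-31G(d)//B3LYP-D3(BJ)/def2-SVP in the gas phase, in electronic energy, between the separate, relaxed molecules of the two sides. Then you read a 17.7 kcal/mol reaction energy at B3LYP-D3(BJ)/def2-TZVP//B3LYP-D3(BJ)/def2-SVP in the gas phase, in electronic energy, between the separate, relaxed molecules of the two sides. The following level has a 20.7 kcal/mol reaction energy at PBE0-D3(BJ)/def2-TZVP//B3LYP-D3(BJ)/def2-SVP in the gas phase, in electronic energy, between the separate, relaxed molecules of the two sides. The final level has a 6.6 kcal/mol reaction energy at ωB97X-D/6-311+G(d,p)//B3LYP-D3(BJ)/def2-SVP in the gas phase, in electronic energy, between the separate, relaxed molecules of the two sides.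

How far does each barrier lie from the one at the level of the optimisation? Go through the levels once again, beginning with the first swap of basis set. Set against B3LYP-D3(BJ)/def2-SVP, B3LYP-D3(BJ)/6-31G(d)//B3LYP-D3(BJ)/def2-SVP raises the barrier, counted from the reactant at its lowest located minimum, by 4.2 kcal/mol; both barriers are in electronic energy in the gas phase. Now take the second basis set. Set against B3LYP-D3(BJ)/def2-SVP, B3LYP-D3(BJ)/def2-TZVP//B3LYP-D3(BJ)/def2-SVP raises the barrier, counted from the reactant at its lowest located minimum, by 8.3 kcal/mol; both barriers are in electronic energy in the gas phase. Then comes the second functional. Set against B3LYP-D3(BJ)/def2-SVP, PBE0-D3(BJ)/def2-TZVP//B3LYP-D3(BJ)/def2-SVP raises the barrier, counted from the reactant at its lowest located minimum, by 9.0 kcal/mol; both barriers are in electronic energy in the gas phase. Finally, the third functional. Set against B3LYP-D3(BJ)/def2-SVP, ωB97X-D/6-311+G(d,p)//B3LYP-D3(BJ)/def2-SVP raises the barrier, counted from the reactant at its lowest located minimum, by 6.9 kcal/mol; both barriers are in electronic energy in the gas phase. Outside that comparison, ωB97M-V/def2-TZVP, which benchmarks usually find more accurate, gives this step a barrier of 29.7 kcal/mol and a reaction energy of +15.6 kcal/mol on the same geometries.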